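`COC/[CH:3]=[CH:4]/[CH2:5][O:9][C:7](N(C)C)=[CH2:6]`

Two bonds define this step: C6-C3 forms and O9-C5 breaks. In the reactant `COC/[CH:3]=[CH:4]/[CH2:5][O:9][C:7](N(C)C)=[CH2:6]`, C6 is the terminal methylene carbon of a double bond to C7, and C7 also carries the dimethylamino group and O9. O9 is linked through the methylene carbon C5 to the double bond between C4 and C3, and C3 bears the methoxymethyl group. Read along the chain, the atoms C6, C7, O9, C5, C4 and C3 stand in one unbroken sequence, so joining its two ends while cutting it in the middle moves both double bonds. In the drawn structures C6-C7 drops to a single bond and C7-O9 rises to a double bond, which turns the dimethylamino-bearing carbon into the carbonyl carbon of an amide. Likewise C4-C3 drops to a single bond and C5-C4 rises to a double bond, which leaves a terminal vinyl group. The product `COC[C@@H:3]([CH2:6][C:7](N(C)C)=[O:9])[CH:4]=[CH2:5]` has C3 as a stereocentre bonded to C6, C4 and the methoxymethyl group. At the saddle point the reacting atoms form a ring of six atoms, and the optimised structure has it in a boat shape. How high is the climb to this saddle point, and what energy does the step set free? For all that comes next, the level is B3LYP-D3(BJ)/def2-SVP in the gas phase and the energies are given in electronic energy, unless something else is named; a barrier is counted from the reactant at its lowest located minimum. The optimisation itself yields a 22.2 kcal/mol barrier in electronic energy above the reactant at its lowest located minimum at B3LYP-D3(BJ)/def2-SVP in the gas phase. Across the step the same calculation finds a -34.1 kcal/mol reaction energy in electronic energy between the separate, relaxed molecules of the two sides at B3LYP-D3(BJ)/def2-SVP in the gas phase. What do single points at other levels make of these two quantities? Take away the dispersion term and keep the basis set: the result is a 26.9 kcal/mol barrier in electronic energy above the reactant at its lowest located minimum at B3LYP/def2-SVP//B3LYP-D3(BJ)/def2-SVP in the gas phase. Stated as a difference, at B3LYP-D3(BJ)/def2-SVP, in electronic energy, the D3(BJ) dispersion term lowers the barrier, counted from the reactant at its lowest located minimum, by 4.8 kcal/mol. The step as a whole then comes with a -32.9 kcal/mol reaction energy in electronic energy between the separate, relaxed molecules of the two sides at B3LYP/def2-SVP//B3LYP-D3(BJ)/def2-SVP in the gas phase. Next, the dispersion term is kept and the basis set exchanged, which gives a 20.1 kcal/mol barrier in electronic energy above the reactant at its lowest located minimum at B3LYP-D3(BJ)/6-31G(d)//B3LYP-D3(BJ)/def2-SVP in the gas phase. For the two sides of the step this single point returns a -34.9 kcal/mol reaction energy in electronic energy between the separate, relaxed molecules of the two sides at B3LYP-D3(BJ)/6-31G(d)//B3LYP-D3(BJ)/def2-SVP in the gas phase. Against the level of the geometry, going from B3LYP-D3(BJ)/def2-SVP to B3LYP-D3(BJ)/6-31G(d)//B3LYP-D3(BJ)/def2-SVP, in electronic energy in the gas phase, lowers the barrier, counted from the reactant at its lowest located minimum, by 2.0 kcal/mol.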